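Start with the bonds that have to be made and broken, named by their atom labels, and read them off this reaction: `C[C:9]1=[C:6](F)[N:8](C)[C:7](=[O:2])[C:4]1=O>>C[C:9](/[C:6](F)=[N:8]/C)=[C:4]=O.[C-:7]#[O+:2]`. The step drawn here, read from left to right, is a loss of carbon monoxide from a pyrrole-2,3-dione to an imidoylketene. What does the reactant look like? It is a five-membered ring of C9, C6, N8, C7 and C4. C9 carries a methyl group and is double-bonded to C6, which carries the fluorine. N8 carries the second methyl group and is bonded to C7, a carbonyl carbon with its oxygen O2. C4 is a second carbonyl carbon, and it links C7 to C9. Which bonds break? N8-C7 breaks and C7-C4 breaks. C7 leaves with O2 as carbon monoxide: C7-O2 rises to a triple bond, with a formal minus charge on C7 and a formal plus charge on O2. And what is new in the open chain that remains? N8-C6 rises to a double bond, and N8 now has C6 as its only partner besides the methyl group. C4-C9 rises to a double bond, giving C4 a double bond to each of its two neighbours, C9 and its oxygen. C9-C6 drops to a single bond. Both barriers count from the reactant at its lowest located minimum, at B3LYP-D3(BJ)/def2-SVP, with geometries and harmonic frequencies of that level, as an ideal gas at 298.15 K and 1 atm; in this class one molecule passes through the saddle point. The Gibbs free energy of activation is the electronic barrier plus the changes in zero-point energy and thermal enthalpy, plus the entropy term, which is minus the temperature times the change in entropy. The electronic barrier of this step, 40.6 kcal/mol, becomes 35.7 kcal/mol in free energy: the correction amounts to -4.9 kcal/mol. Over 220 counted steps of the class: a median correction of -4.9 kcal/mol, -5.5 kcal/mol to -4.2 kcal/mol for four in five; this step's correction lies inside that range. A margin of 0.7 kcal/mol around the electronic barrier less 4.9 kcal/mol took in at least four in five of these steps: keep it for a further step. For this step the median correction gives 35.7 kcal/mol, the computed barrier 35.7 kcal/mol: a gap of 0.0 kcal/mol, inside the margin.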